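`C[SiH2:8][CH2:2][C@H:4](c1cccc(C#N)c1)[F:7]>>C[SiH2:8][F:7].N#Cc1cccc([CH:4]=[CH2:2])c1`

`C[SiH2:8][CH2:2][C@@H:4](c1ccc(C#N)cc1)[F:7]>>C[SiH2:8][F:7].N#Cc1ccc([CH:4]=[CH2:2])cc1`

Read from left to right, both reactions drawn here are of one class: each is a four-centre beta-elimination of a 2-substituted ethylsilane.

Both reactions share one reacting core of four atoms: Si8, C2, C4 and F7. In the 3-cyanophenyl member and the 4-cyanophenyl member alike, the reactant is a silane whose silicon, Si8, carries a methyl group and two hydrogens and is joined to the methylene carbon C2. C2 is bonded to C4, a carbon that holds one hydrogen, the fluorine F7 and a cyanophenyl ring. In the same step, Si8-F7 forms, and Si8-C2 and C4-F7 break. C2-C4 rises to a double bond. One product of each reaction is the same silane, in which Si8 holds the methyl group, two hydrogens and F7. The other product is an alkene: C4 and C2 now form a vinyl group on the cyanophenyl ring. The members differ in where the cyano group stands on that ring. In the 3-cyanophenyl member it occupies the meta position relative to the ring carbon bonded to C4; in the 4-cyanophenyl member it occupies the para position. In neither member does it stand on a reacting atom or next to one.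

A gap is called only where it is larger than 1.0 kcal/mol; either member's barrier starts from the reactant at its lowest located minimum; the barriers are given at B3LYP-D3(BJ)/def2-SVP, in the gas phase, all of them; one set of geometries, from B3LYP-D3(BJ)/def2-SVP, serves both kinds of energy, and the harmonic frequencies come from there too; for the free energies every molecule counts as an ideal gas at 1 atm and 298.15 K.

In electronic energy the barrier is 33.7 kcal/mol for the 3-cyanophenyl member and 35.4 kcal/mol for the 4-cyanophenyl member; the gap is 1.7 kcal/mol, and the lower barrier is the 3-cyanophenyl member's.

In free energy, the 3-cyanophenyl member has a barrier of 32.2 kcal/mol and the 4-cyanophenyl member one of 34.3 kcal/mol; the 3-cyanophenyl member's is the lower by 2.1 kcal/mol.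

Going from electronic energy to free energy, the barrier of the 3-cyanophenyl member moves by -1.5 kcal/mol, that of the 4-cyanophenyl member by -1.1 kcal/mol; taken as the 4-cyanophenyl member's barrier less the 3-cyanophenyl member's, the gap is +1.7 kcal/mol in electronic energy and +2.1 kcal/mol in free energy, a move of 0.4 kcal/mol.

Over 187 counted pairs, made of 146 reactions of this class, a barrier's move has a median size of 1.3 kcal/mol, a gap's move one of 0.6 kcal/mol, and eight of ten gaps move by no more than 1.2 kcal/mol; 154 of the pairs have a gap that is called in electronic energy: in free energy the order is kept in 138 of these, turned round in none and too close to call in 16; this pair is one of those counted.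

With a further pair of the class in view, what the gap is in electronic energy serves as the estimate in free energy, and eight of ten stay within 1.2 kcal/mol of that; against a gap's 0.6 kcal/mol, a barrier's own median move is 1.3 kcal/mol: twice as much or more; these numbers leave aside how near the harmonic treatment comes to the truth.

This pair's own move of the gap, 0.4 kcal/mol, lies within the 1.2 kcal/mol that covers eight cases of ten; the 3-cyanophenyl member has the lower barrier in electronic energy and in free energy alike: the order holds.

How often such an estimate holds was counted on some computed cases of the class; for further cases it may hold less often.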